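As drawn in `COC(=O)[c:4]1nc[cH:5][n:7][n:2]1.[CH:8]#[CH:6]>>COC(=O)[c:4]1nc[cH:5][cH:6][cH:8]1.[N:7]#[N:2]`, the methyl ester group sits on C4, a ring carbon flanked by N2 and by the other ring nitrogen, and C5 carries one hydrogen and stands between N7 and a further ring carbon. The alkyne carbons C8 and C6 each bear one hydrogen. As drawn, from left to right, this step is a Diels-Alder reaction of a triazine or pyridazine with an alkyne in which dinitrogen leaves in the same kinetic step. From the saddle point the path followed at this level leads down to the aromatic ring and dinitrogen and passes the bicyclic adduct's geometry without stopping at a minimum. On the left of the step stand two molecules. The first, `COC(=O)[c:4]1nc[cH:5][n:7][n:2]1`, is a six-membered ring of three nitrogen atoms and three carbon atoms, with N2 and N7 bonded to each other. The second, `[CH:8]#[CH:6]`, is the smallest alkyne, two carbons joined by a triple bond. On the right stand `COC(=O)[c:4]1[cH:8][cH:6][cH:5]cn1`, a six-membered ring of one nitrogen atom and five carbon atoms with the ester group on the carbon next to that nitrogen, and `[N:7]#[N:2]`, dinitrogen, made of N2 and N7. New on the product side are C4-C8 and C5-C6, each joining a carbon of the alkyne to a ring carbon. Gone are C4-N2 and N7-C5. In the new ring, C8 stands where N2 stood and C6 where N7 stood. The comparison is of electronic energies in the gas phase; the geometries come from B3LYP-D3(BJ)/def2-SVP and stay the same at both levels; a reaction energy is the difference between the separate, relaxed molecules of the two sides. The reaction energy of this step is -105.8 kcal/mol at B3LYP/def2-SVP, -107.3 kcal/mol at B3LYP-D3(BJ)/def2-SVP: a shift of -1.5 kcal/mol. Among the 156 steps counted for this class, the shift has its median at -3.9 kcal/mol; -5.6 kcal/mol to -2.8 kcal/mol holds eight of ten; this step, one of those counted, lies over that span. With a further step of this class in hand, the reaction energy at B3LYP-D3(BJ)/def2-SVP is estimated as the one at B3LYP/def2-SVP less 3.9 kcal/mol, usually to within 1.7 kcal/mol, as far as that span reaches from the median; the margin is on the shift between the two levels alone, not on how accurate either level is. Applied to this step, the rule turns -105.8 kcal/mol into -109.7 kcal/mol (less 3.9 kcal/mol), where B3LYP-D3(BJ)/def2-SVP gives -107.3 kcal/mol, 2.4 kcal/mol away, outside the margin.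

How often such an estimate holds was counted on some computed cases of the class; for further cases it may hold less often.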